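What could the forecaster see, and what was hidden? It had the drawn structures, the bonds that change, and the setting of the calculation; it had no length, no bond order and no energy. The reactant is `c1c[n:4][c:3]2n1[CH2:1]C2`, the product `c1c[nH:4][c:3]2[n+]1[CH-:1]C2`, and the product side is one molecule. Anyone can read the following off the drawings. In the reactant H1 sits on C1, a ring carbon bonded to the nitrogen shared by the two rings. In the product the former H1 sits on N4, the shared nitrogen carries a formal positive charge and C1 a formal negative one. Between the two drawings C1-H1 breaks and N4-H1 forms. The reacting atoms, counted round through C3 and the shared nitrogen, make a ring of five.

What has to be known to guess a barrier from that? The forecaster reasoned that charges separated with nothing around them to steady them would place the product above the reactant. It thought the negative carbon would get support only from the positive nitrogen next to it. The forecaster judged the rigid fused skeleton to force a bent arrangement, in which the hydrogen would be poorly bonded to both partners. It reasoned that the bond from C1 to hydrogen would be an ordinary one, and that N4 would be a middling base. The forecaster concluded that the barrier should exceed the energy gap between the two sides. Because the product was expected to lie above the reactant, the transition state should look like the product. The breaking bond was expected to be stretched there, and the forming bond was expected to be close to complete.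

The data set of Grambow, Pattanaik and Green gives the saddle point and the energies at B97-D3/def2-mSVP: enthalpies in the gas phase, each side as the set optimised it. Ours, at B3LYP-D3(BJ)/def2-SVP on the set's geometries, are the bond orders (Wiberg, IAO basis), the IAO charges and any energy named at that level. The set checked that the motion of the imaginary mode fits the bonds that change, and it reports no path followed down from the saddle point.

How long are the two bonds to H1 at the saddle point? The calculation gives N4-H1 at 1.26 Å and C1-H1 at 1.82 Å at the transition state. What are these lengths to be held against? For the breaking bond the calculation gives C1-H1 at 1.10 Å in the reactant, and for the forming bond it gives N4-H1 at 1.01 Å in the product. A length is one measure; what do the bond orders say of the same picture? The saddle point shows an N4-H1 bond order of 0.54 at the transition state and a C1-H1 bond order of 0.37. On how these count as shares: the two forming and breaking bonds have made 61% of their change in bond order on average. The third bond on the list is C3-N4, for which the calculation gives a C3-N4 bond order of 1.27.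

Does the formal negative charge of the product show on C1 at the saddle point? The calculation gives C1 with a charge of -0.13 e in the reactant, and beside it C1 with a charge of -0.22 e at the transition state. For the hydrogen it gives H1 with a charge of 0.14 e in the reactant and then H1 with a charge of 0.17 e at the transition state.

How high is the saddle point? The calculation gives a barrier of 95.1 kcal/mol above the reactant. Where does the product lie? The calculation gives a reaction energy of 50.5 kcal/mol. What remains for the way back? The calculation gives a reverse barrier of 44.6 kcal/mol above the product.

Now the forecast, item by item. On the position of the saddle point: the blind forecast that the transition state would be late holds: the saddle point is late. On the forming bond: the blind forecast of 1.32 Å for N4-H1 at the transition state came out 0.06 Å too long, which counts as a hit. On the breaking bond: the forecast of 1.42 Å for C1-H1 came out 0.40 Å too short. On the height: the blind forecast of 46.0 kcal/mol for the barrier came out 49.1 kcal/mol too low.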